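In `COC(=O)[c:9]1c(=O)o[cH:3][cH:2][cH:5]1.C1[CH:1]=[CH:7]1>>COC(=O)[C@@:9]12C(=O)O[C@@H:3]([CH:2]=[CH:5]1)[C@H:7]1C[C@@H:1]21` the groups at the reacting atoms can be read off directly: C9 carries the methyl ester group and is bonded to the lactone carbonyl carbon, whereas C3 carries a hydrogen and is bonded to the ring oxygen. The step drawn here, read from left to right, is a Diels-Alder reaction of a 2-pyrone with an alkene. The pyrone `COC(=O)[c:9]1[cH:5][cH:2][cH:3]oc1=O` is a six-membered ring of five carbons and one oxygen, with the ring carbonyl between that oxygen and C9. C5 and C2 each carry one hydrogen, and as drawn the ring has its double bonds at C9-C5 and C2-C3. The alkene `[CH:7]1=[CH:1]C1` is cyclopropene: a three-membered ring in which C1 and C7 share the double bond and each carry one hydrogen, and the remaining ring atom is a methylene carbon bonded to both. Neither C1 nor C7 carries a substituent.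

Two bonds form, C9-C1 and C3-C7, and each joins the two molecules. Within the pyrone, C9-C5 drops to a single bond, C2-C3 drops to a single bond, and C5-C2 rises to a double bond. In the alkene, C1-C7 drops to a single bond. The ester group, the ring carbonyl and the ring oxygen keep the connections they have in the pyrone. New in the product `COC(=O)[C@:9]12[CH:5]=[CH:2][C@H:3](OC1=O)[C@H:7]1C[C@H:1]12` is a six-membered carbocycle through C9, C5, C2, C3, C7 and C1, bridged across C9 and C3 by the carbonyl carbon and ring oxygen of the lactone. C9 is now a quaternary carbon bearing the ester group, the ring carbonyl, C5 and C1, while C3 bears its hydrogen, the ring oxygen, C2 and C7. C1 and C7 now belong to a cyclopropane ring.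

Gas phase, electronic energies, barriers from the separated molecules; the geometries come from B3LYP-D3(BJ)/def2-SVP. The barrier of this step: 8.3 kcal/mol at M06-2X/def2-TZVP; 8.4 kcal/mol at ωB97M-V/def2-TZVP; the move, +0.1 kcal/mol. The 36 steps of its class computed alike show 0.0 kcal/mol in the median for that change, eight of ten between -0.4 kcal/mol and +0.5 kcal/mol: this step lies inside that span. The class's median move, 0.0 kcal/mol, is small: what counts on a next step of this class computed alike is the allowance: the barrier at M06-2X/def2-TZVP with the median added came within 0.5 kcal/mol of the barrier at ωB97M-V/def2-TZVP in eight of ten or more of these steps. This step's own sum, 8.3 kcal/mol, misses its barrier at ωB97M-V/def2-TZVP by 0.1 kcal/mol: within the allowance; without the median added the miss is 0.1 kcal/mol; this step is itself among the 36 steps counted.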